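Start with the step as drawn, `Cl[C:8]#[N+:4][N-:2]c1ccccc1.FC(F)C[C:6]#[CH:7]>>FC(F)C[c:6]1[c:8](Cl)[n:4][n:2](-c2ccccc2)[cH:7]1`. On the left you have a chain of three atoms: C8, N4 and N2. The chlorine sits on C8 and the phenyl ring sits on N2. N4 carries the formal positive charge, N2 the formal negative one. In the alkyne, C7 is the terminal carbon and carries a hydrogen, while C6 carries the difluoroethyl group. What has to happen? Two bonds form: C8-C6 joins the chlorine-bearing carbon to the substituted alkyne carbon, and N2-C7 joins the phenyl-bearing nitrogen to the terminal carbon. The product on the right has a ring of five atoms, with the chlorine still on C8 and the phenyl ring still on N2.

The step drawn here, read from left to right, is a 1,3-dipolar cycloaddition of a nitrile imine to an alkyne.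

Where does the geometry come from? The saddle point and the minima on both sides were optimised at B3LYP-D3(BJ)/def2-SVP in the gas phase, and at the saddle point the reacting atoms form a ring of five atoms. Every other level here is a single point on those structures. Two questions are open for you. How high is the barrier at the level of the geometry? And what number does each other level give?

For everything that comes now, read every energy as electronic energy at B3LYP-D3(BJ)/def2-SVP in the gas phase unless the sentence names something else, and every barrier as measured from the separated molecules.

So how high is the pass? The calculation finds a barrier in electronic energy above the separated molecules at B3LYP-D3(BJ)/def2-SVP in the gas phase that comes to 1.3 kcal/mol. And if you start from the complex of the two molecules? Then you meet a barrier in electronic energy above the complex of the two partners at B3LYP-D3(BJ)/def2-SVP in the gas phase that comes to 8.5 kcal/mol. Counted from the complex of the two partners the barrier in electronic energy at B3LYP-D3(BJ)/def2-SVP in the gas phase is 7.2 kcal/mol higher than counted from the separated molecules. One caution: in a basis of this size each partner borrows the other's basis functions once the two are close, which lowers the complex and the transition state by a few kcal/mol against the separated molecules (basis-set superposition).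

Now hold the structures still and change the level. What does the next level give? Single points there yield a barrier in electronic energy above the separated molecules at B3LYP-D3(BJ)/def2-TZVP//B3LYP-D3(BJ)/def2-SVP in the gas phase that comes to 3.6 kcal/mol. And the last level, with another functional and another basis set? There you find a barrier in electronic energy above the separated molecules at M06-2X/6-311+G(d,p)//B3LYP-D3(BJ)/def2-SVP in the gas phase that comes to 4.6 kcal/mol.

Now turn to the product side. For the whole step, from the two reactants to the ring, the calculation yields a reaction energy of -115.6 kcal/mol in electronic energy between the separate, relaxed molecules of the two sides at B3LYP-D3(BJ)/def2-SVP in the gas phase. The single points on the same minima give a reaction energy of -106.4 kcal/mol in electronic energy between the separate, relaxed molecules of the two sides at B3LYP-D3(BJ)/def2-TZVP//B3LYP-D3(BJ)/def2-SVP in the gas phase. Alongside it stands a reaction energy of -116.4 kcal/mol in electronic energy between the separate, relaxed molecules of the two sides at M06-2X/6-311+G(d,p)//B3LYP-D3(BJ)/def2-SVP in the gas phase.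

Finally, back to the barrier: how far apart do the levels put it? With B3LYP-D3(BJ)/def2-SVP as the reference, B3LYP-D3(BJ)/def2-TZVP//B3LYP-D3(BJ)/def2-SVP gives a barrier, counted from the separated molecules, that is 2.3 kcal/mol higher, in electronic energy in the gas phase. For the last level, with B3LYP-D3(BJ)/def2-SVP as the reference, M06-2X/6-311+G(d,p)//B3LYP-D3(BJ)/def2-SVP gives a barrier, counted from the separated molecules, that is 3.3 kcal/mol higher, in electronic energy in the gas phase.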